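Every bond stays in place on both sides of this step, and the start and the end are drawn alike. Here is the molecule: `O=C(O)c1ccc([O:3][CH:1]2[CH2:8][CH2:4][N:6]([C:2](N(c3ccccc3)c3ccccc3)=[O:5])[CH2:7][CH2:9]2)cc1` The motion is a piperidine ring leaving its chair. Read the moving part off the drawing: the ring atoms C8-C4-N6-C7-C9-C1 are the ones that travel. C2, with its oxygen O5 and its diphenylamino group, hangs on N6, and O3 on C1 carries a benzoic acid. The numbers come from OrbMol v2, a neural network potential.

Before any calculation, a forecaster saw only this drawing and the motion. It took the ordinary change from chair to twist-boat in a saturated ring as its baseline, with the cost set by the eclipsing of neighbouring ring bonds. It then reasoned that N6, carrying the urea carbonyl C2, is nearly flat, has no eclipsing to pay for at C4 and C7, and tolerates torsional change, which trims both the barrier and the end point. It took the diphenylamino group on C2 as largely a spectator, whose slight strain on the chair is partly relieved as the ring puckers. It judged that O3 can stay pseudo-equatorial at little penalty, perhaps with a small electrostatic gain as the C1-O3 dipole turns against the urea dipole. It gave the remote carboxylic acid no part at all.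

Now for the calculation. Which chair do you start from? The chair is the one in which O3 on C1 is equatorial. What are the two ends of the step? The two minima are a chair and a twist-boat. All is gas phase and electronic energy, with the starting form as the zero, save where noted. The ring makes a climb of 7.9 kcal/mol in electronic energy to the saddle point, and it faces a barrier of 7.9 kcal/mol in Grimme's free energy at 298 K. Only one starting conformer was followed. For the barrier the guess was 9.5 kcal/mol, 1.6 kcal/mol too high.

Where does the step finish? The step ends 2.8 kcal/mol above its start in electronic energy. In free energy the end lies at 2.6 kcal/mol against the start. The ring then faces 5.1 kcal/mol in electronic energy for the reverse step. On end minus start the forecaster said 4.5 kcal/mol, which is 1.7 kcal/mol too high. The step stops short of the other chair, which was not computed.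

What does N6 do along the way? The angle sum at N6 moves from about 350° through 359° at the transition state to about 360°. At the transition state the departure from flat about N6-C2 comes to about 5°. The potential stands in for ωB97M-V/def2-TZVPD.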